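Start with what is drawn, because you can read a good deal before any number appears. You have two molecules, `[CH2:4]=[CH:6][CH:7]=[CH2:2]` and `CO[C:5]1=[CH:8]CCC1=O`. The first is an open chain of four carbons, with a methylene end at C4 and another at C2, and with C6 and C7 between them. The second is a ring of five atoms with one carbon-carbon double bond, C5-C8. C5 carries the methoxy group and is bonded to the ketone carbon of the ring. C8 carries one hydrogen and is bonded to a ring methylene.

Which bonds must change? Two bonds form, C4-C5 and C2-C8, and the reacting atoms form a ring of six atoms at the transition state. C5-C8 drops to a single bond. C4-C6 and C7-C2 each drop to a single bond as well, and C6-C7 rises to a double bond. You can write the whole change as `[CH2:4]=[CH:6][CH:7]=[CH2:2].CO[C:5]1=[CH:8]CCC1=O>>CO[C@:5]12C(=O)CC[C@H:8]1[CH2:2][CH:7]=[CH:6][CH2:4]2`. Look at C5 on the product side: it now has no double bond, and it is bonded to the methoxy oxygen, the ketone carbon, C8 and C4. The new ring of six atoms shares C5-C8 with the old ring of five.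

So where is the fork, if the bonds are the same? Both paths make these two bonds and both end in `CO[C@@]12CC=CC[C@@H]1CCC2=O`. They differ by name: one is the endo path, the other the exo path.

What would you expect from the structures alone? The forecaster reasoned that the contact between the carbonyl group and C6 and C7 would be weak on the endo path. The forecaster thought that the endo path would push the ring and its methylene groups up against C6 and C7, and that the exo path would put only the small methoxy group there. The forecaster expected that the exo path would have the lower barrier by a narrow margin.

Energies are given in electronic energy at ωB97M-V/def2-TZVP//B3LYP-D3(BJ)/def2-SVP in the gas phase, unless something else is named, and a barrier is counted from the separated molecules. The blind forecast that the exo path would have the lower barrier does not hold: the barrier in electronic energy above the separated molecules at ωB97M-V/def2-TZVP//B3LYP-D3(BJ)/def2-SVP in the gas phase on the exo path, 21.7 kcal/mol, and that on the endo path, 21.1 kcal/mol, are about the same.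

What do the two transition states look like? By bond order is meant the Wiberg bond order in the IAO basis, at B3LYP-D3(BJ)/def2-SVP. Take the endo path. Its optimised structure has lengths of 2.67 Å for C4-C5 and 2.00 Å for C2-C8 at the endo transition state. C2-C8 is further along than C4-C5 at the endo transition state. Now turn to the exo path, where the saddle point shows lengths of 2.71 Å for C4-C5 and 1.99 Å for C2-C8 at the exo transition state. C2-C8 is further along than C4-C5 at the exo transition state. And where do these structures stand on the way from the two molecules to the product? The transition state is early in both paths.

How far apart are the two barriers? The barrier in electronic energy above the separated molecules at ωB97M-V/def2-TZVP//B3LYP-D3(BJ)/def2-SVP in the gas phase of the endo path and that of the exo path lie 0.6 kcal/mol apart, which counts as about the same. Can you name one path over the other? The endo path and the exo path lie too close to name a winner.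

Where, then, can you find a difference between the two structures? Look at the bond to the carbon with the methoxy group: in the calculation, C4-C5 at the endo transition state, 2.67 Å, is shorter than that bond at the exo transition state, 2.71 Å. For the remaining measures, the two paths are about the same in the C2-C8 distance, the mean share of their change in bond order that the two forming bonds have made and the synchronicity, all at the transition state.

What about the far end of the reaction, where both paths reach the same structure? The reaction energy in electronic energy between the separate, relaxed molecules of the two sides at ωB97M-V/def2-TZVP//B3LYP-D3(BJ)/def2-SVP in the gas phase on the exo path, -39.3 kcal/mol, and that on the endo path, -39.3 kcal/mol, are about the same.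

One more pair of numbers belongs beside the barriers you have already met. The endo path has a barrier of 12.0 kcal/mol in electronic energy above the separated molecules at B3LYP-D3(BJ)/def2-SVP in the gas phase on the endo path. The exo path has a barrier of 13.0 kcal/mol in electronic energy above the separated molecules at B3LYP-D3(BJ)/def2-SVP in the gas phase on the exo path.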